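In `CC[CH2:5][C@@:6]([O-:8])([OH:2])[C:4](C(C)C)=[O:1]`, C6 carries the negatively charged oxygen O8, the hydroxyl oxygen O2 and a propyl chain attached through its methylene carbon C5. Its neighbour C4 is a carbonyl carbon, double-bonded to O1 and bearing an isopropyl group. The step as drawn is `CC[CH2:5][C@@:6]([O-:8])([OH:2])[C:4](C(C)C)=[O:1]>>CC[CH2:5][C@:4](C(C)C)([C:6](=[O:8])[OH:2])[O-:1]`. The step drawn here, read from left to right, is a 1,2-shift of a carbon group in the hydroxide adduct of an aliphatic 1,2-diketone, the migration step of the benzilic acid rearrangement.

C5-C4 forms and C6-C5 breaks, so the propyl chain moves from C6 to C4. O8-C6 rises to a double bond, and C4-O1 drops to a single bond. In the drawn product, C6 is the carbon of a carboxylic acid group and O1 bears the negative charge. How long are the two carbon-carbon bonds at the saddle point? Which of them has come further? Where between reactant and product does that point lie, and does an intermediate stand on the way?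

For scale, the optimised minima have a C6-C5 distance of 1.55 Å at the reactant end of the path and a C5-C4 distance of 1.58 Å at the product end of the path. The saddle point has lengths of 2.20 Å for C5-C4 and 2.11 Å for C6-C5 at the transition state. By bond order is meant the Wiberg bond order in the IAO basis, by charge the IAO charge, at B3LYP-D3(BJ)/ma-def2-SVP (with p functions on hydrogen). The same structure shows a C5-C4 bond order of 0.30 at the transition state and a C6-C5 bond order of 0.38. In the calculation, C5-C4 stands at 32% of its change in bond order, and C6-C5 stands at 61% of its change in bond order. At the transition state, C5-C4 is less advanced than C6-C5. The two carbon-oxygen bonds of the drawn change stand at an O8-C6 bond order of 1.44 at the transition state and a C4-O1 bond order of 1.49. The two forming and breaking bonds have made 46% of their change in bond order on average, and this is a central transition state. As for an intermediate, the path runs in one stage.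

What charge does the moving carbon carry on its way? C5 goes from a charge of -0.26 e on C5 at the reactant end of the path to a charge of -0.34 e on C5 at the transition state. The receiving carbon C4 has a charge of 0.36 e on C4 at the reactant end of the path and a charge of 0.30 e on C4 at the transition state.

How high is the climb to this saddle point? The setting, unless another is named: electronic energy, B3LYP-D3(BJ)/def2-TZVP//B3LYP-D3(BJ)/ma-def2-SVP (with p functions on hydrogen), a conductor-like polarizable continuum model of water, with a barrier measured from the minimum at the reactant end of the path; the geometries were optimised in that medium too. In the computed profile, with the saddle point and the minima on both sides kept as optimised at B3LYP-D3(BJ)/ma-def2-SVP (with p functions on hydrogen), the barrier in electronic energy above the minimum at the reactant end of the path in a conductor-like polarizable continuum model of water comes to 19.1 kcal/mol at B3LYP-D3(BJ)/ma-def2-SVP (with p functions on hydrogen), 20.8 kcal/mol at M06-2X/def2-TZVP, 18.2 kcal/mol at PBE0-D3(BJ)/def2-TZVP, 22.1 kcal/mol at ωB97M-V/def2-TZVP and 17.6 kcal/mol at B3LYP-D3(BJ)/def2-TZVP. Where does the step end? The path closes with a -4.2 kcal/mol reaction energy in electronic energy between the minima at the two ends of the path at B3LYP-D3(BJ)/def2-TZVP//B3LYP-D3(BJ)/ma-def2-SVP (with p functions on hydrogen) in a conductor-like polarizable continuum model of water.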